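A: Two bonds have to break in `O=[S:5]1(=O)[CH2:4][CH:9]=[CH:2][C:6](F)=[CH:10][CH2:7]1>>O=[S:5]=O.F/[C:6](=[CH:2]/[CH:9]=[CH2:4])[CH:10]=[CH2:7]`: C4-S5 and C7-S5. No new bond between previously unbonded atoms is drawn.

B: What is the ring, and what leaves it?

A: The ring as drawn has seven members: S5, C4, C9, C2, C6, C10 and C7. Sulfur leaves with both of its oxygens, and the fluorine stays on C6.

B: And the six carbons that remain?

A: They stay in one open chain. C4-C9 rises to a double bond, C2-C6 rises to a double bond, and C10-C7 rises to a double bond. C9-C2 drops to a single bond, and C6-C10 drops to a single bond.

B: Name the step, then.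

A: The step drawn here, read from left to right, is a cheletropic loss of sulfur dioxide from a 2,7-dihydrothiepine 1,1-dioxide to a hexa-1,3,5-triene whose middle double bond is cis along the chain.

B: Where do the geometries come from?

A: The saddle point and the minima on both sides were optimised at B3LYP-D3(BJ)/def2-SVP. Every other level is a single point on those geometries.

B: Then three questions stay open. What does each other level do to the barrier? How high is the barrier at each level? What reaction energy does each level give?

A: Let us take them in that order. What follows is electronic energy at B3LYP-D3(BJ)/def2-SVP in the gas phase wherever nothing else is named, with each barrier counted from the reactant at its lowest located minimum.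

B: What does M06-2X/6-31G(d) do to the barrier?

A: Set against B3LYP-D3(BJ)/def2-SVP, M06-2X/6-31G(d)//B3LYP-D3(BJ)/def2-SVP raises the barrier, counted from the reactant at its lowest located minimum, by 12.0 kcal/mol, both in electronic energy in the gas phase.

B: And M06-2X/def2-TZVP?

A: Set against B3LYP-D3(BJ)/def2-SVP, M06-2X/def2-TZVP//B3LYP-D3(BJ)/def2-SVP raises the barrier, counted from the reactant at its lowest located minimum, by 14.2 kcal/mol, both in electronic energy in the gas phase.

B: Now another functional, ωB97X-D/def2-SVP.

A: Set against B3LYP-D3(BJ)/def2-SVP, ωB97X-D/def2-SVP//B3LYP-D3(BJ)/def2-SVP raises the barrier, counted from the reactant at its lowest located minimum, by 10.3 kcal/mol, both in electronic energy in the gas phase.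

B: And ωB97M-V/def2-TZVP?

A: Set against B3LYP-D3(BJ)/def2-SVP, ωB97M-V/def2-TZVP//B3LYP-D3(BJ)/def2-SVP raises the barrier, counted from the reactant at its lowest located minimum, by 16.9 kcal/mol, both in electronic energy in the gas phase.

B: Now the barriers themselves, in the same order of levels, beginning where the geometries were found.

A: The calculation finds a barrier in electronic energy above the reactant at its lowest located minimum at B3LYP-D3(BJ)/def2-SVP in the gas phase that comes to 19.5 kcal/mol. With the first single point the step has a barrier in electronic energy above the reactant at its lowest located minimum at M06-2X/6-31G(d)//B3LYP-D3(BJ)/def2-SVP in the gas phase that comes to 31.5 kcal/mol, and with the second it has a barrier in electronic energy above the reactant at its lowest located minimum at M06-2X/def2-TZVP//B3LYP-D3(BJ)/def2-SVP in the gas phase that comes to 33.7 kcal/mol. Then come a barrier in electronic energy above the reactant at its lowest located minimum at ωB97X-D/def2-SVP//B3LYP-D3(BJ)/def2-SVP in the gas phase that comes to 29.8 kcal/mol and a barrier in electronic energy above the reactant at its lowest located minimum at ωB97M-V/def2-TZVP//B3LYP-D3(BJ)/def2-SVP in the gas phase that comes to 36.4 kcal/mol.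

B: Now the reaction energies, in that same order.

A: The step carries a 9.4 kcal/mol reaction energy in electronic energy between the separate, relaxed molecules of the two sides at B3LYP-D3(BJ)/def2-SVP in the gas phase. Next stand a 17.5 kcal/mol reaction energy in electronic energy between the separate, relaxed molecules of the two sides at M06-2X/6-31G(d)//B3LYP-D3(BJ)/def2-SVP in the gas phase and an 18.0 kcal/mol reaction energy in electronic energy between the separate, relaxed molecules of the two sides at M06-2X/def2-TZVP//B3LYP-D3(BJ)/def2-SVP in the gas phase. The list closes with a 13.9 kcal/mol reaction energy in electronic energy between the separate, relaxed molecules of the two sides at ωB97X-D/def2-SVP//B3LYP-D3(BJ)/def2-SVP in the gas phase and an 18.2 kcal/mol reaction energy in electronic energy between the separate, relaxed molecules of the two sides at ωB97M-V/def2-TZVP//B3LYP-D3(BJ)/def2-SVP in the gas phase.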